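`O=[S:9]1(=O)[CH2:1][CH:3]=[CH:10][CH:6]=[C:8](c2ccc(Br)cc2)[CH2:2]1`

When C1-S9 and C2-S9 break in `O=[S:9]1(=O)[CH2:1][CH:3]=[CH:10][CH:6]=[C:8](c2ccc(Br)cc2)[CH2:2]1>>O=[S:9]=O.Brc1ccc([C:8](/[CH:6]=[CH:10]\[CH:3]=[CH2:1])=[CH2:2])cc1`, which bonds take their place, and how high is the barrier of the step?

The step drawn here, read from left to right, is a cheletropic loss of sulfur dioxide from a 2,7-dihydrothiepine 1,1-dioxide to a hexa-1,3,5-triene whose middle double bond is cis along the chain.

C1-S9 and C2-S9 are the two bonds that break, and the drawing marks none as forming: every other change is one of order in a carbon-carbon bond already present. The reactant `O=[S:9]1(=O)[CH2:1][CH:3]=[CH:10][CH:6]=[C:8](c2ccc(Br)cc2)[CH2:2]1` is a seven-membered ring of six carbons and one sulfur. S9 bears two doubly bonded oxygens and links the two methylene carbons C1 and C2. C1 is also bonded to C3, and C2 to C8. Along the carbon chain from C1 through C3, C10, C6 and C8 to C2, the drawing has two double bonds, C3-C10 and C6-C8, joined by the single bond C10-C6. C8 carries the para-bromophenyl group and no hydrogen. With S9 gone, C1-C3 rises to a double bond, C3-C10 drops to a single bond, C10-C6 rises to a double bond, C6-C8 drops to a single bond, and C8-C2 rises to a double bond. The sulfur leaves as `O=[S:9]=O`, with S9 now bonded to its two oxygens alone, and the open chain is `[CH2:1]=[CH:3]/[CH:10]=[CH:6]\[C:8](=[CH2:2])c1ccc(Br)cc1`, in which C1 and C2 are each the methylene end of a new double bond.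

Measured from the reactant at its lowest located minimum, the two barriers share one level, B3LYP-D3(BJ)/def2-SVP in the gas phase, which also gave geometries and harmonic frequencies; in this class one molecule passes through the saddle point. Vibrations keep half a quantum each even at absolute zero: the zero-point energy; its change on the way to the saddle point goes into the barrier. The electronic barrier of this step, 21.2 kcal/mol, becomes 18.4 kcal/mol with zero-point energy: the correction amounts to -2.8 kcal/mol. Counted over 109 of the class's steps, the correction has a median of -2.7 kcal/mol; the middle four fifths reach from -3.0 kcal/mol to -2.5 kcal/mol; the step told here lies inside that range. Taking 2.7 kcal/mol off the electronic barrier of each of these steps gave the one with zero-point energy to within 0.3 kcal/mol in at least four cases in five: the margin to keep. 21.2 kcal/mol less 2.7 kcal/mol leaves 18.5 kcal/mol; computed: 18.4 kcal/mol; the gap, 0.1 kcal/mol, lies inside the margin. On the same geometries the more reliable ωB97M-V/def2-TZVP gives this step an electronic barrier of 38.1 kcal/mol.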